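The reactant `[CH2:4]=[CH:9]/[CH:7]=[CH:3]/CCCC[C:6](=[CH2:8])[N+](=O)[O-]` carries its nitro group on C6, which also bears the methylene end C8 and one end of a chain of four saturated carbons. The other end of that chain is attached to C3, a terminus of the conjugated pair of double bonds C3-C7 and C4-C9, and C4 is a methylene end. The step drawn here, read from left to right, is an intramolecular Diels-Alder reaction. C4-C8 and C3-C6 are the two bonds that form. C6-C8, C3-C7 and C4-C9 each drop to a single bond, and C7-C9 rises to a double bond. The product is drawn with two fused six-membered rings, with the nitro group on one fusion carbon and a hydrogen on the other. The transition state in question has the cis shape.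

From these structures, the forecaster reasoned that the nitro group would lower the alkene's empty orbital and ease bond formation. The forecaster expected a cost from the quaternary centre being built at C6 and from the tether. The barrier should emerge from the balance of these influences. The forecaster reasoned that the reaction should be strongly downhill because two pi bonds would become two single bonds. The fused framework was thought to form without serious penalty.

Unless something else is named, an energy here is an electronic energy at ωB97M-V/def2-TZVP on geometries from B3LYP-D3(BJ)/def2-SVP in the gas phase, and a barrier is counted from the reactant at its lowest located minimum. For the bare electronic energy, the calculation arrives at a barrier in electronic energy above the reactant at its lowest located minimum at ωB97M-V/def2-TZVP//B3LYP-D3(BJ)/def2-SVP in the gas phase that comes to 21.5 kcal/mol. For the climb, the blind forecast of 21.0 kcal/mol for the barrier in electronic energy above the reactant at its lowest located minimum at ωB97M-V/def2-TZVP//B3LYP-D3(BJ)/def2-SVP in the gas phase came out 0.5 kcal/mol too low, which counts as a hit.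

The same saddle point carries other numbers when other kinds of energy are used. With zero-point vibration counted, the step shows a barrier in electronic energy with zero-point energy above the reactant at its lowest located minimum at ωB97M-V/def2-TZVP//B3LYP-D3(BJ)/def2-SVP in the gas phase that comes to 22.6 kcal/mol. Next comes a barrier in enthalpy above the reactant at its lowest located minimum at ωB97M-V/def2-TZVP//B3LYP-D3(BJ)/def2-SVP in the gas phase that comes to 21.2 kcal/mol. The enthalpy of activation is the heat taken up at constant pressure in going from the reactant to the saddle point. Going from electronic energy to enthalpy at B3LYP-D3(BJ)/def2-SVP in the gas phase moves the barrier, counted from the reactant at its lowest located minimum, by 0.3 kcal/mol, which counts as about the same. The free energy brings a barrier in free energy (harmonic, 1 atm) above the reactant at its lowest located minimum at ωB97M-V/def2-TZVP//B3LYP-D3(BJ)/def2-SVP in the gas phase that comes to 26.5 kcal/mol. Treating the low modes after Grimme gives a barrier in free energy (low modes after Grimme, 1 atm) above the reactant at its lowest located minimum at ωB97M-V/def2-TZVP//B3LYP-D3(BJ)/def2-SVP in the gas phase that comes to 24.9 kcal/mol. On the molar standard state, the harmonic treatment gives a barrier in free energy (harmonic, 1 M) above the reactant at its lowest located minimum at ωB97M-V/def2-TZVP//B3LYP-D3(BJ)/def2-SVP in the gas phase that comes to 26.5 kcal/mol. The Grimme treatment on that same standard state gives a barrier in free energy (low modes after Grimme, 1 M) above the reactant at its lowest located minimum at ωB97M-V/def2-TZVP//B3LYP-D3(BJ)/def2-SVP in the gas phase that comes to 24.9 kcal/mol.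

All of these barriers start from the reactant at its lowest located minimum. The path itself begins at a minimum of its own, and from there the calculation has a barrier in electronic energy above the minimum at the reactant end of the path at ωB97M-V/def2-TZVP//B3LYP-D3(BJ)/def2-SVP in the gas phase that comes to 16.2 kcal/mol.

At the far end of the step stands the product, and the two sides are separated by a -46.1 kcal/mol reaction energy in electronic energy between the separate, relaxed molecules of the two sides at ωB97M-V/def2-TZVP//B3LYP-D3(BJ)/def2-SVP in the gas phase. The blind forecast of -38.0 kcal/mol for the reaction energy in electronic energy between the separate, relaxed molecules of the two sides at ωB97M-V/def2-TZVP//B3LYP-D3(BJ)/def2-SVP in the gas phase came out 8.1 kcal/mol too high.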